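`CC(=O)/[CH:5]=[CH:8]/[CH:7]=[CH2:4].c1coc(C[CH:1]=[O:3])c1`

An acetyl group sits on C5, at one end of the four-carbon chain C5, C8, C7, C4, and C4 at the other end is a bare methylene end. The aldehyde carbon C1 carries a furan ring through one methylene link, and its oxygen O3 carries nothing. What happens to these atoms? The step as drawn is `CC(=O)/[CH:5]=[CH:8]/[CH:7]=[CH2:4].c1coc(C[CH:1]=[O:3])c1>>CC(=O)[C@H:5]1[CH:8]=[CH:7][CH2:4][C@@H:1](Cc2ccco2)[O:3]1`.

The step drawn here, read from left to right, is a hetero-Diels-Alder reaction of a diene with a heterodienophile.

C4-C1 and C5-O3 form. C1-O3 drops to a single bond, C8-C5 and C4-C7 drop to single bonds, and C7-C8 rises to a double bond.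

What should the barrier be? The forecaster reasoned that the acetyl group on C5 pulls electron density out of the diene. It thought the aldehyde carbonyl already electron poor. The forecaster concluded that neither partner was activated toward the other, and that the transition state would draw no real help from charge transfer. The barrier should then sit above that of a simple diene adding to an electron-rich partner.

And the end point? One would expect the exchange of two pi bonds for two sigma bonds to release energy. The forecaster reasoned that the strong carbonyl pi bond would make the release smaller than in an all-carbon cycloaddition. It reasoned that the product would also lose the conjugation of the acetyl group with the diene.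

Before any figure, which barrier is meant? Here the level is ωB97M-V/def2-TZVP//B3LYP-D3(BJ)/def2-SVP in the gas phase, energies are told in electronic energy and a barrier is measured from the separated molecules, save where something else is named. The saddle point in question is endo, with a ring of six reacting atoms and with the acetyl carbonyl group s-cis to the C5-C8 double bond. How high is it? The calculation arrives at a barrier that comes to 23.0 kcal/mol above the separated molecules, in electronic energy at ωB97M-V/def2-TZVP//B3LYP-D3(BJ)/def2-SVP in the gas phase. The blind forecast of 29.0 kcal/mol for the barrier in electronic energy above the separated molecules at ωB97M-V/def2-TZVP//B3LYP-D3(BJ)/def2-SVP in the gas phase proved 6.0 kcal/mol too high.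

Does that value depend on the method? With the saddle point and the minima on both sides kept as optimised at B3LYP-D3(BJ)/def2-SVP, the barrier in electronic energy above the separated molecules in the gas phase comes to 18.1 kcal/mol at B3LYP-D3(BJ)/def2-SVP, 17.4 kcal/mol at B3LYP-D3(BJ)/6-31G(d), 22.0 kcal/mol at B3LYP-D3(BJ)/def2-TZVP, 16.0 kcal/mol at PBE0-D3(BJ)/def2-SVP and 23.0 kcal/mol at ωB97M-V/def2-TZVP. What does each shift come to? With B3LYP-D3(BJ)/def2-SVP as the reference, B3LYP-D3(BJ)/6-31G(d)//B3LYP-D3(BJ)/def2-SVP moves the barrier, counted from the separated molecules, by no more than 0.7 kcal/mol, in electronic energy in the gas phase: the two values count as about the same. Next, with B3LYP-D3(BJ)/def2-SVP as the reference, B3LYP-D3(BJ)/def2-TZVP//B3LYP-D3(BJ)/def2-SVP gives a barrier, counted from the separated molecules, that is 3.9 kcal/mol higher, in electronic energy in the gas phase. Finally, with B3LYP-D3(BJ)/def2-SVP as the reference, PBE0-D3(BJ)/def2-SVP//B3LYP-D3(BJ)/def2-SVP gives a barrier, counted from the separated molecules, that is 2.1 kcal/mol lower, in electronic energy in the gas phase.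

Where does the step lead? The step delivers a reaction energy that comes to -27.9 kcal/mol between the separate, relaxed molecules of the two sides, in electronic energy at ωB97M-V/def2-TZVP//B3LYP-D3(BJ)/def2-SVP in the gas phase. The blind forecast of -17.0 kcal/mol for the reaction energy in electronic energy between the separate, relaxed molecules of the two sides at ωB97M-V/def2-TZVP//B3LYP-D3(BJ)/def2-SVP in the gas phase proved 10.9 kcal/mol too high. The path shows a reaction energy that comes to -19.8 kcal/mol between the minima at the two ends of the path, in electronic energy at ωB97M-V/def2-TZVP//B3LYP-D3(BJ)/def2-SVP in the gas phase. Beside it stands a reaction energy that comes to -16.3 kcal/mol between the minima at the two ends of the path, in electronic energy at B3LYP-D3(BJ)/def2-SVP in the gas phase.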